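`[Cl:6][C:5][Cl:3].COC(=O)OC(C)(C)[C:2]#[CH:8]>>COC(=O)OC(C)(C)[C:2]1=[CH:8][C:5]1([Cl:6])[Cl:3]`

`[Cl:6][C:5][Cl:3].CC(C)(CC#N)[C:2]#[CH:8]>>CC(C)(CC#N)[C:2]1=[CH:8][C:5]1([Cl:6])[Cl:3]`

Taken from left to right as drawn, each of the two reactions is an addition of a singlet carbene to an alkyne (a cyclopropene forms).

In both the methoxycarbonyloxy member and the cyanomethyl member, the left-hand side holds two separate molecules: the carbene, whose carbon C5 bears Cl3 and Cl6, and an alkyne with the carbons C8 and C2. C8 carries hydrogen, and C2 carries a carbon with two methyl groups. Each right-hand side holds one molecule, and that molecule contains a three-membered ring. The right-hand side has two bonds that the left-hand side lacks, C5-C8 and C5-C2, and these join the carbene carbon to both alkyne carbons. C8-C2 is drawn triple on the left-hand side and double on the right-hand side, and no bond between two atoms is gone. One group differs between the reactions. In the methoxycarbonyloxy member, the methoxycarbonyloxy group is attached through an oxygen atom to the carbon with the two methyl groups. In the cyanomethyl member, the cyanomethyl group is attached to that carbon through its methylene carbon. The changed group therefore stands further off from the atoms whose bonds change: it is neither on C2 nor next to it, but on the carbon next to C2, on both sides of each reaction.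

Neither the level nor the medium changes: each number is a reaction energy at B3LYP-D3(BJ)/def2-SVP in the gas phase; lower means further towards the negative; at 1.0 kcal/mol or less apart, two reaction energies are too close to call; a reaction energy is, for both members, the difference between the separate, relaxed molecules of the two sides, left-hand side subtracted from right-hand side; the four numbers rest on the structures optimised at B3LYP-D3(BJ)/def2-SVP, on which the harmonic frequencies are computed at the same level; each free energy is that of ideal gases at 1 atm and 298.15 K; two molecules end as one in both reactions: translation and rotation are given up for vibration, a loss of entropy that the free energy counts and the electronic energy does not. For the reaction energy in electronic energy the calculation returns -75.6 kcal/mol for the methoxycarbonyloxy member and -73.7 kcal/mol for the cyanomethyl member: a difference of 1.9 kcal/mol, and the methoxycarbonyloxy member lies lower. The methoxycarbonyloxy member has a reaction energy of -59.3 kcal/mol in free energy, the cyanomethyl member one of -58.3 kcal/mol: a difference of 1.0 kcal/mol, too close to call. The difference, the cyanomethyl member's reaction energy less the methoxycarbonyloxy member's, is itself a reaction energy: that of a formal exchange, the cyanomethyl member's reaction run forwards and the methoxycarbonyloxy member's run backwards. From electronic energy to free energy, +16.3 kcal/mol is the shift of the methoxycarbonyloxy member's reaction energy and +15.4 kcal/mol that of the cyanomethyl member's; the difference reads +1.9 kcal/mol in electronic energy and +1.0 kcal/mol in free energy and so changes by 0.9 kcal/mol. Within the class (249 counted pairs from 147 reactions), signs aside, the median is 15.8 kcal/mol for a reaction energy's shift and 0.4 kcal/mol for a difference's change, and 0.8 kcal/mol bounds the change in eight pairs out of ten; a lower member can be named in electronic energy in 101 pairs: in free energy the same member is lower in 63, the other in none, and the call is too close in 38; the pairs counted for the class include this pair. On a further pair from this class, the difference in electronic energy is kept as the estimate in free energy, with 0.8 kcal/mol either way covering eight cases out of ten; the ranking is kept in 63 of 101 ranked pairs; one reaction energy alone shifts by 15.8 kcal/mol in the median, at least double the 0.4 kcal/mol of a difference; the 0.8 kcal/mol reflects how the differences scatter, not how accurate the harmonic treatment is. In this pair the difference changes by 0.9 kcal/mol, outside the rule's 0.8 kcal/mol; in electronic energy the lower reaction energy belongs to the methoxycarbonyloxy member; in free energy the call is too close.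

How often such an estimate holds was counted on some computed cases of the class; for further cases it may hold less often.

With the geometries unchanged, a better level, ωB97M-V/def2-TZVP, gives electronic reaction energies of -69.2 kcal/mol for the methoxycarbonyloxy member and -67.7 kcal/mol for the cyanomethyl member.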